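Both reactants can be read directly from the drawings. One is ethylene, `[CH2:1]=[CH2:12]`. The other, `[H]/[N:3]=[CH:4]/[C:9]([CH3:13])=[C:6]=[NH:11]`, carries a cumulated carbon-nitrogen unit at C6, joined through C9 to a terminal imine; C9 also bears a methyl group. With labels, the same molecule appears as `[H]/N=C/[C:9](=[C:6]=N)[CH3:13]` for channel 2 and as `[H]/[N:3]=[CH:4]/[C:9](C)=[C:6]=[NH:11]` for channels 3 and 1.

All three channels attach an ethylene carbon to C6 and move one hydrogen atom. In channel 2 the bonds C12-C6 and C1-H13 form, and C13-H13 of the methyl group breaks; the product is `[H]/N=[C:6](/[CH2:12][CH3:1])[C:9](=[CH2:13])/C=N/[H]`, with an ethyl group on C6 and a methylene group on C9. In channels 3 and 1 the bonds C6-C12 and N3-H12 form, and C12-H12 of ethylene breaks; a vinyl group stands on C6 and an amino group on C4. Their products, `[H]/N=C(C=C)\C(C)=C/N` and `[H]/N=C(C=C)/C(C)=C\N`, have the same atoms bonded and differ in the arrangement drawn about the double bonds. In channel 2 the reacting atoms form a ring of six at the transition state.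

The forecaster reasoned that an imine nitrogen should accept a hydrogen readily. It reasoned that the conjugated product chain of channels 3 and 1 would stabilise their transition states. The forecaster thought that carbon would be a poor acceptor of hydrogen in channel 2, and that the driving force there would be small. Between channels 3 and 1, the forecaster argued that the hydrogen on N11 would shield one side of C6, and that channel 1 would need an approach past it.

On energies, what follows is electronic energy at B3LYP-D3/TZVP in the gas phase wherever nothing else is named, with each barrier counted from the separate reactants, each as the data set optimised it on its own. The energies are the RGD1 data set's own, at B3LYP-D3/TZVP; the set assigned each saddle point to its reaction with a trained classifier and reports no path followed from any of them at a DFT level; bond orders and charges are ours, at B3LYP-D3(BJ)/def2-SVP on the data set's geometries. As to the ranking of the three barriers, the blind forecast that the barriers would rise in the order channel 3, channel 1 and channel 2 does not hold: in rising order of the barrier in electronic energy at B3LYP-D3/TZVP in the gas phase (above the separate reactants, each as the data set optimised it on its own): channel 2, 33.3 kcal/mol, and channel 1, 33.6 kcal/mol, about the same; channel 3, 36.8 kcal/mol.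

The geometries of the saddle points come next, and the charges are IAO charges and the bond orders are of Wiberg's kind, in the IAO basis, at B3LYP-D3(BJ)/def2-SVP on the data set's geometries. The optimised structure has C1-H13 at 1.62 Å and C12-C6 at 1.92 Å and C13-H13 at 1.20 Å at the transition state of channel 2. There, at the transition state of channel 2, C12-C6 is further along than C1-H13, and C12-C6 is further along than C13-H13 at the transition state of channel 2. Overall, the transition state of channel 2 is early.

For the transfer to nitrogen, the calculation finds C6-C12 at 1.85 Å and N3-H12 at 1.64 Å and C12-H12 at 1.17 Å at the transition state of channel 3. Among its bonds, C6-C12 is further along than N3-H12 at the transition state of channel 3, and C6-C12 is further along than C12-H12 at the transition state of channel 3. In addition, the transition state of channel 3 is early. Its isomeric counterpart shows C6-C12 at 1.95 Å and N3-H12 at 1.48 Å and C12-H12 at 1.23 Å at the transition state of channel 1, and the transition state of channel 1 is central.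

The charges on the hydrogen in transit and on the atom that receives it can be set side by side. Channel 2 has a charge of 0.14 e on H13 at the transition state of channel 2 and a charge of -0.30 e on C1. Channel 3 has a charge of 0.20 e on H12 at the transition state of channel 3 and a charge of -0.47 e on N3. Channel 1 has a charge of 0.21 e on H12 at the transition state of channel 1 and a charge of -0.46 e on N3.

For the product sides, the computed values stand in rising order of the reaction energy in electronic energy at B3LYP-D3/TZVP in the gas phase (between the molecules of the two sides, each as the data set optimised it on its own): channel 1, -27.8 kcal/mol, and channel 3, -27.8 kcal/mol, and channel 2, -27.6 kcal/mol, about the same. At this level, the driving force of channel 2 is larger than the forecaster expected.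

Two gaps between barriers remain to be stated. On one side, the barrier in electronic energy at B3LYP-D3/TZVP in the gas phase (above the separate reactants, each as the data set optimised it on its own) of channel 3 lies 3.5 kcal/mol above that of channel 2. On the other, the barrier in electronic energy at B3LYP-D3/TZVP in the gas phase (above the separate reactants, each as the data set optimised it on its own) of channel 2 and that of channel 1 lie 0.3 kcal/mol apart, which counts as about the same. For the verdict, channel 2 and channel 1 lie too close to name a winner.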